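Let us start with what stands on the board. We have `C[C:1]1(O)[C:5](=O)[O:7][C:8]1(C)C` and `C[C:8]1(C)[O:7][C:5](=O)[C:1]1(C)C`, each a ring of four atoms as drawn: C1, C5, O7 and C8. C5 is the carbonyl carbon, O7 the ring oxygen, and C8 bears two methyl groups in both molecules. C1 bears one methyl group in both, and its other group is the single thing we change: hydroxy in one member, methyl in the other. That position is on a reacting atom. C1-C5 breaks, C8-O7 breaks, and what leaves is carbon dioxide beside an alkene; for the hydroxy member we write `C[C:1]1(O)[C:5](=O)[O:7][C:8]1(C)C>>C[C:1](O)=[C:8](C)C.O=[C:5]=[O:7]`.

What would one say from the structures alone? The forecaster pictured an uneven opening in which the ring carbon-oxygen bond would stretch first and C8 would take on positive charge. The forecaster reasoned that a lone pair of the hydroxy oxygen could feed toward C8 as the double bond grows. It reasoned further that the hydroxy hydrogen could reach O7 and ease the leading cleavage. The forecaster judged that a methyl group would help in a weaker way. The forecaster expected the hydroxy member to have the lower barrier.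

Before any energy goes on the board, our convention: the level is ωB97M-V/def2-TZVP//B3LYP-D3(BJ)/def2-SVP in the gas phase and the energies are given in electronic energy, unless something else is named; a barrier is counted from the minimum at the reactant end of the path. On the question of which member, the blind forecast that the hydroxy member would have the lower barrier holds: the barrier in electronic energy above the minimum at the reactant end of the path at ωB97M-V/def2-TZVP//B3LYP-D3(BJ)/def2-SVP in the gas phase for the hydroxy member, 34.4 kcal/mol, is lower than that for the methyl member, 38.5 kcal/mol. For the size of the difference between them, the blind forecast of 3.0 kcal/mol for the gap by which the hydroxy member would lie below the other, both barriers taken in electronic energy above the minimum at the reactant end of the path at ωB97M-V/def2-TZVP//B3LYP-D3(BJ)/def2-SVP in the gas phase, came out 1.1 kcal/mol too small, which counts as a hit. In the computed numbers, the barrier in electronic energy above the minimum at the reactant end of the path at ωB97M-V/def2-TZVP//B3LYP-D3(BJ)/def2-SVP in the gas phase of the hydroxy member lies 4.1 kcal/mol below that of the methyl member.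

Now we look at each saddle point, where the reacting atoms form a ring of four atoms. One note as we go: the bond orders are of Wiberg's kind, in the IAO basis, at B3LYP-D3(BJ)/def2-SVP. The changed group stands on C1. We ask about C1-C5 at once, and the optimised structures say that C1-C5 at the transition state of the methyl member, 1.76 Å, is longer than that bond at the transition state of the hydroxy member, 1.68 Å. Across the ring, C8-O7 at the transition state of the hydroxy member, 2.25 Å, is longer than that bond at the transition state of the methyl member, 2.21 Å. Within each member we then ask which bond has come further: at the transition state of the hydroxy member, C8-O7 is further along than C1-C5, and at the transition state of the methyl member, C8-O7 is further along than C1-C5. As for how evenly the two bonds change, the synchronicity at the transition state of the methyl member, 0.62, is larger than that at the transition state of the hydroxy member, 0.49. Averaged over both bonds, the mean share of their change in bond order that the two breaking bonds have made at the transition state of the methyl member, 60%, is larger than that at the transition state of the hydroxy member, 54%. On the position along the path, the transition state is central in both members. At the product end, the reaction energy in electronic energy between the minima at the two ends of the path at ωB97M-V/def2-TZVP//B3LYP-D3(BJ)/def2-SVP in the gas phase for the methyl member, -7.5 kcal/mol, is higher than that for the hydroxy member, -12.1 kcal/mol.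

Which distance at the transition state goes with the barrier in this pair?

In this pair the lower barrier in electronic energy above the minimum at the reactant end of the path at ωB97M-V/def2-TZVP//B3LYP-D3(BJ)/def2-SVP in the gas phase goes with the shorter C1-C5 distance at the transition state.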